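`c1ccc([C:1]#[N+:4][N-:7][C:5](C2CC2)=[CH2:2])cc1`

Which bonds have to be made and broken among C1, C2, N4, N7 and C5 in `c1ccc([C:1]#[N+:4][N-:7][C:5](C2CC2)=[CH2:2])cc1>>c1ccc([C:1]2=[N:4][N:7]=[C:5](C3CC3)[CH2:2]2)cc1`? As drawn, from left to right, this step is a 1,5-electrocyclisation of an N-vinyl nitrile imine.

I start on the left, with `[CH2:2]=[C:5]([N-:7][N+:4]#[C:1]c1ccccc1)C1CC1`, and walk along the chain. C1 is joined to N4 by a triple bond. N4 carries the formal plus charge and is joined to N7. N7 carries the formal minus charge and is joined to C5. C5 is joined to C2 by a double bond. That is a chain of five atoms with C1 at one end and C2 at the other.

Now the right side, the product `c1ccc([C:1]2=[N:4][N:7]=[C:5](C3CC3)[CH2:2]2)cc1`. The two ends of the chain are joined, so a ring closes, and the formal charges are gone from the drawing. C1-C2 forms, and it is the one new bond of the step. No bond on the drawn chain breaks outright; the other changes are changes of order. N7-C5 rises to a double bond. C5-C2 drops to a single bond. C1-N4 goes from the triple bond of the left side to the double bond of the right side. N7-N4 is drawn as a single bond on both sides.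

Next, what the reacting atoms carry. C1 bears a phenyl group. It is bound to that group and N4 on the left, and to those two and C2 on the right. C5 bears a cyclopropyl group, and it stays bound to that group, N7 and C2 on both sides. The phenyl and cyclopropyl rings are drawn intact in the product. C2 is a plain methylene end with its two hydrogens, on the left and on the right, and in the product it stands between C1 and C5. N4 and N7 carry no group at all, and in the product they sit side by side, N4 next to the phenyl-bearing carbon and N7 next to the cyclopropyl-bearing carbon.

So the new bond joins a phenyl-bearing carbon to a methylene end. How far has C1-C2 come at the saddle point, and where does this step stand among its class?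

At B3LYP-D3(BJ)/def2-SVP in the gas phase: electronic energies, counted from the minimum at the reactant end of the path; a bond's progress is the share made of its change in Wiberg bond order between the path's two ends. This step's barrier is 16.5 kcal/mol and its reaction energy -40.4 kcal/mol. The saddle point in numbers: C1-C2 2.41 Å (bond order 0.31). At the saddle point the forming bond has come 27% of its way; its class, 104 steps computed alike, has a median of 26%, with eight of ten from 25% to 28%: this step lies at the upper edge of that span, within a point of its end. Cut in two at their median reaction energy, -39.9 kcal/mol, these steps stand so: the more downhill half has its saddle points at a median of 26%, the other half at 27%: within a point of each other: in this class the two halves do not part; this step is of the more downhill half. Its class beside two others computed alike, in the order of their median reaction energies; each gives that median and the median of how far the bonds have come at the saddle points: this step's class, 104 steps: -39.9 kcal/mol, 26%; a retro-Diels-Alder loss of dinitrogen from a 3,6-dihydropyridazine to a diene, 337 steps: -31.5 kcal/mol, 39%; a loss of carbon monoxide from a pyrrole-2,3-dione to an imidoylketene, 182 steps: +37.8 kcal/mol, 74%. On a next step of this step's class allow for 2 points to either side of the class's median: eight of ten or more of its steps lie within that. This step's reaction energy is better taken from ωB97M-V/def2-TZVP, which on the same geometries gives -51.7 kcal/mol. At ωB97M-V/def2-TZVP the median reaction energy for this step's class would be about -51 kcal/mol in place of -39.9 kcal/mol. At ωB97M-V/def2-TZVP the median reaction energy for the loss of carbon monoxide from a pyrrole-2,3-dione to an imidoylketene would be about +29 kcal/mol in place of +37.8 kcal/mol.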